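`C[S@@:1]([CH2:4][CH:9]=[CH2:5])=[N:2]S(=O)(=O)c1ccoc1`

What sits at the reacting atoms? S1 carries a methyl group, the allyl chain through C4, and a double bond to N2. N2 carries the sulfonyl group with its furan ring, and the other end of the allyl chain is the methylene C5, joined to C9 by a double bond. The step as drawn is `C[S@@:1]([CH2:4][CH:9]=[CH2:5])=[N:2]S(=O)(=O)c1ccoc1>>C[S:1][N:2](S(=O)(=O)c1ccoc1)[CH2:5][CH:9]=[CH2:4]`. Comparing the two sides, C5-N2 forms and C4-S1 breaks, while C9-C4 rises to a double bond and C5-C9 and S1-N2 drop to single bonds. The step drawn here, read from left to right, is a [2,3] rearrangement of an allyl sulfilimine to an N-allyl sulfenamide.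

What would one expect from these structures alone? The forecaster reasoned that a polar sulfur-nitrogen linkage would give way to ordinary single bonds in a neutral product. Trading a carbon-sulfur bond for a carbon-nitrogen bond should run downhill. It reasoned that a cyclic shift of this kind should be geometrically easy. The sulfonyl group was thought to weaken the nucleophilicity of N2 and so to raise the barrier. The unsubstituted allyl end should add no penalty at C5.

What has to be known next is the height of that barrier, and a height needs a convention. The setting, unless another is named: electronic energy, ωB97M-V/def2-TZVP//B3LYP-D3(BJ)/def2-SVP, the gas phase, with a barrier measured from the reactant at its lowest located minimum. In the calculation, the saddle point gives a 24.7 kcal/mol barrier above the reactant at its lowest located minimum, in electronic energy at ωB97M-V/def2-TZVP//B3LYP-D3(BJ)/def2-SVP in the gas phase. The blind forecast of 19.0 kcal/mol for the barrier in electronic energy above the reactant at its lowest located minimum at ωB97M-V/def2-TZVP//B3LYP-D3(BJ)/def2-SVP in the gas phase turned out 5.7 kcal/mol too low.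

Does the height depend on where the count starts? The count along the path itself gives a 24.7 kcal/mol barrier above the minimum at the reactant end of the path, in electronic energy at ωB97M-V/def2-TZVP//B3LYP-D3(BJ)/def2-SVP in the gas phase.

What happens when the structures stay and the level is changed? One set of structures, the saddle point and the minima on both sides as optimised at B3LYP-D3(BJ)/def2-SVP, gives a barrier in electronic energy above the reactant at its lowest located minimum in the gas phase of 14.5 kcal/mol at B3LYP-D3(BJ)/def2-SVP, 15.2 kcal/mol at B3LYP-D3(BJ)/6-31G(d), 23.7 kcal/mol at M06-2X/def2-TZVP and 24.7 kcal/mol at ωB97M-V/def2-TZVP. For one of them, in electronic energy in the gas phase, the change from B3LYP-D3(BJ)/def2-SVP to B3LYP-D3(BJ)/6-31G(d)//B3LYP-D3(BJ)/def2-SVP moves the barrier, counted from the reactant at its lowest located minimum, by 0.7 kcal/mol: the two values count as about the same. For another, in electronic energy in the gas phase, the change from B3LYP-D3(BJ)/def2-SVP to M06-2X/def2-TZVP//B3LYP-D3(BJ)/def2-SVP raises the barrier, counted from the reactant at its lowest located minimum, by 9.2 kcal/mol.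

Where does the step lead? The first figure is a -24.4 kcal/mol reaction energy between the minima at the two ends of the path, in electronic energy at B3LYP-D3(BJ)/def2-SVP in the gas phase. The second is a -17.4 kcal/mol reaction energy between the minima at the two ends of the path, in electronic energy at ωB97M-V/def2-TZVP//B3LYP-D3(BJ)/def2-SVP in the gas phase. The third is a -17.9 kcal/mol reaction energy between the reactant and the product, each at its lowest located minimum, in electronic energy at ωB97M-V/def2-TZVP//B3LYP-D3(BJ)/def2-SVP in the gas phase. On the energy of the whole step, the blind forecast of -25.0 kcal/mol for the reaction energy in electronic energy between the reactant and the product, each at its lowest located minimum at ωB97M-V/def2-TZVP//B3LYP-D3(BJ)/def2-SVP in the gas phase turned out 7.1 kcal/mol too low.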